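`CC[C@@:8]1(C2CC2)[CH2:3][C:5](=O)[O:1]1`

Start with the groups on the labelled atoms: an ethyl group and a cyclopropyl group stand on C8, and a carbonyl oxygen stands on C5. Here is the drawing: `CC[C@@:8]1(C2CC2)[CH2:3][C:5](=O)[O:1]1>>CC[C:8](C1CC1)=[CH2:3].O=[C:5]=[O:1]`. As drawn, from left to right, this step is a loss of carbon dioxide from a beta-lactone ([2+2] cycloreversion to an alkene).

What is the reactant? It is a single molecule built around a four-membered ring, and you can walk that ring through four labelled atoms: C8, C3, C5, O1, and back to C8. C8 is a ring carbon with no hydrogen. Its four bonds go to O1, to C3, to the ethyl group and to the cyclopropyl group, and the drawing marks it as a stereocentre. C3 is a methylene carbon with two hydrogens, placed between C8 and C5. C5 is the carbonyl carbon, with a double bond to the oxygen outside the ring and single bonds to C3 and O1. O1 is the ring oxygen, bonded to C5 and C8. The ethyl group and the three-membered ring of the cyclopropyl group carry no labels, and neither group has a bond that changes.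

Which bonds change, then? Two bonds break: C3-C5, between the methylene carbon and the carbonyl carbon, and C8-O1, between the substituted carbon and the ring oxygen. These two bonds share no atom. The other two ring bonds stay in place: C3-C8 rises to a double bond, and O1-C5 rises to a double bond.

What do you have at the end? You have two molecules and no four-membered ring. In the alkene, C8 now bears the ethyl group, the cyclopropyl group and the new double bond to C3, which keeps its two hydrogens, and C8 is no longer a stereocentre. In carbon dioxide, C5 now bears two double bonds to oxygen, one of them new.

B3LYP-D3(BJ)/def2-SVP for energies, geometries and harmonic frequencies alike, an ideal gas at 298.15 K and 1 atm; in this class one molecule passes through the saddle point, and barriers count from the reactant at its lowest located minimum. Added here are the changes in zero-point energy and thermal enthalpy and the entropy term, which is minus the temperature times the change in entropy. This reaction's barrier: 31.4 kcal/mol in electronic energy, 28.1 kcal/mol in free energy; the correction is -3.3 kcal/mol. The entropy term alone comes to -1.5 kcal/mol: a single molecule keeps its translation and nearly all its rotation on the way to the saddle point. Over 170 counted reactions of the class: a median of -2.9 kcal/mol, -3.4 kcal/mol to -2.3 kcal/mol for four in five; here it lies inside that range. What to try on a further reaction of the class: take off 2.9 kcal/mol, allow a margin of 0.6 kcal/mol; at least four cases in five stayed inside that. Here: 28.5 kcal/mol with the median correction, 28.1 kcal/mol by the calculation: 0.4 kcal/mol apart, inside the margin.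

How often such an estimate holds was counted on some computed cases of the class; for further cases it may hold less often.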